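`NO[CH:9](N)[OH:8].[H]/[N:2]=[N:1]\[H]`

Let us draw the ring on the board and walk round it: C9, H9, N2, N1, H8, O8, and back to C9. Those six atoms are the reacting atoms, and they come from two molecules. One is `NO[CH:9](N)[OH:8]`, where C9 carries H9, an amino group, an aminooxy group and the hydroxyl oxygen O8, which in turn holds H8. The other is `[H]/[N:2]=[N:1]\[H]`, two nitrogens joined by a double bond, each with one hydrogen of its own.

Now the products. We end with `NO[C:9](N)=[O:8]` and `[NH2:1][NH2:2]`. Reading the two sides against each other, C9-H9 breaks and O8-H8 breaks. On the nitrogen side N2-H9 forms and N1-H8 forms. C9-O8 rises to a double bond, and N1-N2 drops to a single bond. Two hydrogens leave one molecule and arrive on the other, each at its own nitrogen.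

What do we want to know? Where on the path does the transition state lie? How high is it? Do the changes come in one sweep or in separate episodes? And at the top, which of the two hydrogens has travelled further from its old partner toward its new one?

We need two conventions to read anything. For the energies, unless something else is named, an energy here is an electronic energy at B3LYP-D3(BJ)/def2-SVP in the gas phase, and a barrier is counted from the complex of the two partners. For the bonds, by bond order is meant the Wiberg bond order in the IAO basis, by charge the IAO charge.

We start at the reactant end and look at where the two hydrogens stand between their old and new partners: at 2% of the stretch of the path in which the bonds change the electronic energy at B3LYP-D3(BJ)/def2-SVP in the gas phase is 5.5 kcal/mol above the complex of the two partners, with N2-H9 at 1.94 Å (bond order 0.04), N1-H8 at 1.93 Å (0.06), C9-H9 at 1.10 Å (0.88), O8-H8 at 0.97 Å (0.80).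

From here we keep our eyes on the same four distances and ask about the shape of the whole journey. In the calculation, along the path the bonds change in one stage. As for the location of the top, the transition state comes at 58% of the stretch of the path in which the bonds change, and judged by how far the bond changes have come, the transition state is central.

So let us go to that point and look at H8 between O8 and N1, and at H9 between C9 and N2: at 58% of the stretch of the path in which the bonds change the electronic energy at B3LYP-D3(BJ)/def2-SVP in the gas phase is 25.3 kcal/mol above the complex of the two partners, with N2-H9 at 1.44 Å (bond order 0.35), N1-H8 at 1.21 Å (0.52), C9-H9 at 1.25 Å (0.57), O8-H8 at 1.27 Å (0.37).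

Which hydrogen has come further there? On the side of the new bonds, at the transition state, N2-H9 is less advanced than N1-H8. On the side of the old bonds, O8-H8 is further along than C9-H9 at the transition state. Crosswise, N1-H8 is further along than C9-H9 at the transition state.

We can also mark the midpoint of each change on the path. For the hydrogen from oxygen, O8-H8 reaches half of its change at 56% of the stretch of the path in which the bonds change, and N1-H8 reaches half of its change at 56% of that stretch. For the hydrogen from carbon, C9-H9 reaches half of its change at 62% of that stretch, and N2-H9 reaches half of its change at 62% of that stretch.

That leaves the height. The path's own top corresponds to a 25.3 kcal/mol barrier in electronic energy above the complex of the two partners at B3LYP-D3(BJ)/def2-SVP in the gas phase. Beside it we write the single-point value on the same geometry, a 36.4 kcal/mol barrier in electronic energy above the complex of the two partners at ωB97M-V/def2-TZVP//B3LYP-D3(BJ)/def2-SVP in the gas phase.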